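`[CH2:6]=[CH:8][CH:1]=[CH2:3].Clc1ccccc1[CH:5]=[O:9]`

The question: what does an ethyl group on C3 do to the barrier when a diene adds across the carbonyl group of an aldehyde?

The hydrogen member is drawn as `[CH2:6]=[CH:8][CH:1]=[CH2:3].Clc1ccccc1[CH:5]=[O:9]>>Clc1ccccc1[C@H:5]1[CH2:6][CH:8]=[CH:1][CH2:3][O:9]1`. In that drawing C3 and C6 are the two methylene ends of the diene, C5 is the carbonyl carbon and carries the chlorinated aryl ring, and O9 is the carbonyl oxygen. In the ethyl member the diene is `CC/[CH:3]=[CH:1]/[CH:8]=[CH2:6]`: an ethyl group replaces one hydrogen on C3, and the aldehyde stays as it was. The group sits on an atom that gains a bond. Two bonds form, C3-O9 and C6-C5, and they close a ring of six atoms. C5-O9, C3-C1 and C6-C8 each drop to a single bond, and C8-C1 rises to a double bond.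

From the structures the forecaster reasoned that the donor ability of the diene would govern the barrier. It expected an alkyl group on a diene end to raise the energy of the filled frontier orbital and to enlarge the orbital coefficient at the opposite end. The opposite end would be C6, and the forecaster judged its pairing with C5 a good match of orbital sizes. It assumed that the ethyl group would cost little during the approach. The forecaster concluded that the ethyl member would have the lower barrier, and it guessed a size for the gap.

What follows is electronic energy at ωB97M-V/def2-TZVP on geometries from B3LYP-D3(BJ)/def2-SVP in the gas phase, with each barrier counted from the separated molecules, wherever nothing else is named. On the direction of the effect, the blind forecast that the ethyl member would have the lower barrier holds: the barrier in electronic energy above the separated molecules at ωB97M-V/def2-TZVP//B3LYP-D3(BJ)/def2-SVP in the gas phase for the ethyl member, 19.9 kcal/mol, is lower than that for the hydrogen member, 23.3 kcal/mol. In the calculation, the barrier in electronic energy above the separated molecules at ωB97M-V/def2-TZVP//B3LYP-D3(BJ)/def2-SVP in the gas phase of the ethyl member lies 3.4 kcal/mol below that of the hydrogen member. The blind forecast of 1.5 kcal/mol for the gap by which the ethyl member would lie below the other, both barriers taken in electronic energy above the separated molecules at ωB97M-V/def2-TZVP//B3LYP-D3(BJ)/def2-SVP in the gas phase, came out 1.9 kcal/mol too small, which counts as a hit.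

The new bond at the substituted atom is the place to begin at the saddle point: the optimised structures have a C3-O9 distance of 1.96 Å at the transition state of the hydrogen member against a C3-O9 distance of 1.99 Å at the transition state of the ethyl member. At the opposite end of the diene stand a C6-C5 distance of 2.09 Å at the transition state of the hydrogen member and a C6-C5 distance of 2.06 Å at the transition state of the ethyl member. Charges are IAO charges and bond orders are Wiberg bond orders in the IAO basis, at B3LYP-D3(BJ)/def2-SVP. At the transition state of the hydrogen member, C6-C5 and C3-O9 are about equally far along. As for the place of the saddle point on the path, the transition state is central in both members.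

The charges come next. On the substituted atom, the charge on C3 at the transition state of the ethyl member, 0.04 e, is more positive than that at the transition state of the hydrogen member, -0.12 e. At the atom that receives it, the charge on O9 at the transition state of the ethyl member, -0.46 e, is more negative than that at the transition state of the hydrogen member, -0.43 e. At the two carbons of the other new bond, the two members are about the same in the charge on C6 and the charge on C5, all at the transition state.

For the step as a whole, the reaction energy in electronic energy between the separate, relaxed molecules of the two sides at ωB97M-V/def2-TZVP//B3LYP-D3(BJ)/def2-SVP in the gas phase for the hydrogen member, -26.5 kcal/mol, is higher than that for the ethyl member, -28.3 kcal/mol. A final pair of barriers comes from the level of the geometries: the barrier in electronic energy above the separated molecules at B3LYP-D3(BJ)/def2-SVP in the gas phase for the hydrogen member, 18.1 kcal/mol, is higher than that for the ethyl member, 15.2 kcal/mol.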